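Student: When someone quotes "the barrier" for this cycloaddition, which number do they mean?

Tutor: Start with the drawing, `CC[c:2]1o[cH:1][cH:4][cH:5]1.N#C[C:6](C#N)=[CH2:9]>>CC[C@@:2]12O[C@@H:1]([CH:4]=[CH:5]1)[C:6](C#N)(C#N)[CH2:9]2`. In the furan `CC[c:2]1[cH:5][cH:4][cH:1]o1` the ring oxygen sits between C2 and C1. C2 carries the ethyl group and C1 carries a hydrogen. In the alkene `[CH2:9]=[C:6](C#N)C#N` both cyano groups stand on C6, and C9 is a plain methylene end. C2-C9 forms and C1-C6 forms, C2-C5 and C4-C1 each drop to a single bond, C5-C4 rises to a double bond, and C9-C6 drops to a single bond. The reacting atoms make a ring of six at the transition state.

From the structures alone, the forecaster reasoned that two cyano groups on one carbon make the alkene a strong partner for a furan enriched by its oxygen and its ethyl group, so the climb should be an easy one. The forecaster argued that the furan gives up its cyclic stabilisation and that the oxygen bridge would cost something too, so the release of energy should stay mild.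

Now a convention is needed: energies are given in electronic energy at ωB97M-V/def2-TZVP//B3LYP-D3(BJ)/def2-SVP in the gas phase, unless something else is named, and a barrier is counted from the separated molecules. On that footing the saddle point stands as a 10.7 kcal/mol barrier in electronic energy above the separated molecules at ωB97M-V/def2-TZVP//B3LYP-D3(BJ)/def2-SVP in the gas phase. On the height of the climb: the blind forecast of 14.0 kcal/mol for the barrier in electronic energy above the separated molecules at ωB97M-V/def2-TZVP//B3LYP-D3(BJ)/def2-SVP in the gas phase came out 3.3 kcal/mol too high. The product side comes out as a reaction energy of -15.1 kcal/mol in electronic energy between the separate, relaxed molecules of the two sides at ωB97M-V/def2-TZVP//B3LYP-D3(BJ)/def2-SVP in the gas phase. The blind forecast of -14.0 kcal/mol for the reaction energy in electronic energy between the separate, relaxed molecules of the two sides at ωB97M-V/def2-TZVP//B3LYP-D3(BJ)/def2-SVP in the gas phase came out 1.1 kcal/mol too high, which counts as a hit.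

Next, change the kind of energy and keep the same saddle point. With the vibrations at rest included, going from electronic energy to electronic energy with zero-point energy at B3LYP-D3(BJ)/def2-SVP in the gas phase raises the barrier, counted from the separated molecules, by 1.3 kcal/mol. One rung further, going from electronic energy to enthalpy at B3LYP-D3(BJ)/def2-SVP in the gas phase moves the barrier, counted from the separated molecules, by 0.8 kcal/mol, which counts as about the same. The free energy is another matter: going from electronic energy to free energy (harmonic, 1 atm) at B3LYP-D3(BJ)/def2-SVP in the gas phase raises the barrier, counted from the separated molecules, by 14.4 kcal/mol. With the soft vibrations handled differently, going from electronic energy to free energy (low modes after Grimme, 1 atm) at B3LYP-D3(BJ)/def2-SVP in the gas phase raises the barrier, counted from the separated molecules, by 14.8 kcal/mol. The standard state is the agreed reference concentration or pressure at which every species is counted. At the concentration standard the calculation arrives at a 23.2 kcal/mol barrier in free energy (harmonic, 1 M) above the separated molecules at ωB97M-V/def2-TZVP//B3LYP-D3(BJ)/def2-SVP in the gas phase.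

Last comes the starting point of the count. The two molecules can first settle into a complex, and from there the same saddle point is a 17.0 kcal/mol barrier in electronic energy above the complex of the two partners at ωB97M-V/def2-TZVP//B3LYP-D3(BJ)/def2-SVP in the gas phase.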